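Question: how high is the barrier of the ring closure between `CC(=O)[N-:2][N+:8](C)=[CH2:3]` and `c1csc([C:4]#[CH:1])c1`, and what does each level of theory make of it?

Answer. Two bonds have to be made. C3-C1 forms between the methylene end of `[CH2:3]=[N+:8](C)[N-:2]C(C)=O` and the terminal alkyne carbon of `[CH:1]#[C:4]c1cccs1`. N2-C4 forms between the acylated nitrogen and the alkyne carbon that bears the thiophene ring. No bond of the drawn structures is broken outright. C3-N8 drops to a single bond, and C1-C4 goes from the triple bond of the alkyne to the double bond of the product. The formal charges on N2 and N8 are gone in `CC(=O)[N:2]1[N:8](C)[CH2:3][CH:1]=[C:4]1c1cccs1`, whose new ring has five members: N2, N8, C3, C1 and C4.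

The saddle point and the minima on both sides were optimised at B3LYP-D3(BJ)/def2-SVP, and every other level is a single point on those geometries. As for the convention, energies are given in electronic energy at B3LYP-D3(BJ)/def2-SVP in the gas phase, unless something else is named, and a barrier is counted from the separated molecules. What does the climb cost at the level of the geometries? The answer is a barrier in electronic energy above the separated molecules at B3LYP-D3(BJ)/def2-SVP in the gas phase that comes to 5.5 kcal/mol. What comes back on the product side? The ring closure ends with a reaction energy of -62.0 kcal/mol in electronic energy between the separate, relaxed molecules of the two sides at B3LYP-D3(BJ)/def2-SVP in the gas phase.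

What does the dispersion term contribute? Here at B3LYP-D3(BJ)/def2-SVP, in electronic energy, the D3(BJ) dispersion term lowers the barrier, counted from the separated molecules, by 9.6 kcal/mol. With that term left out and the basis set kept, the calculation on the same geometries yields a barrier in electronic energy above the separated molecules at B3LYP/def2-SVP//B3LYP-D3(BJ)/def2-SVP in the gas phase that comes to 15.1 kcal/mol. With the other small basis set, again free of the term, one finds a barrier in electronic energy above the separated molecules at B3LYP/6-31G(d)//B3LYP-D3(BJ)/def2-SVP in the gas phase that comes to 14.4 kcal/mol, and in electronic energy in the gas phase, the change from B3LYP-D3(BJ)/def2-SVP to B3LYP/6-31G(d)//B3LYP-D3(BJ)/def2-SVP raises the barrier, counted from the separated molecules, by 8.9 kcal/mol.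

Next the term is put back on that basis set. The result is a barrier in electronic energy above the separated molecules at B3LYP-D3(BJ)/6-31G(d)//B3LYP-D3(BJ)/def2-SVP in the gas phase that comes to 4.7 kcal/mol, and in electronic energy in the gas phase, the change from B3LYP-D3(BJ)/def2-SVP to B3LYP-D3(BJ)/6-31G(d)//B3LYP-D3(BJ)/def2-SVP moves the barrier, counted from the separated molecules, by 0.7 kcal/mol, which counts as about the same. For the triple-zeta basis set, in electronic energy in the gas phase, the change from B3LYP-D3(BJ)/def2-SVP to B3LYP-D3(BJ)/def2-TZVP//B3LYP-D3(BJ)/def2-SVP raises the barrier, counted from the separated molecules, by 3.5 kcal/mol. The reaction energy there appears as a reaction energy of -53.4 kcal/mol in electronic energy between the separate, relaxed molecules of the two sides at B3LYP-D3(BJ)/def2-TZVP//B3LYP-D3(BJ)/def2-SVP in the gas phase.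

What does the remaining level say? For it, in electronic energy in the gas phase, the change from B3LYP-D3(BJ)/def2-SVP to M06-2X/6-311+G(d,p)//B3LYP-D3(BJ)/def2-SVP raises the barrier, counted from the separated molecules, by 5.4 kcal/mol.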